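At the reactant end of the path stand two molecules, the azide `CCN=[N+]=[N-]` and the alkyne `C#CCOC`. With labels on the reacting atoms, the step as drawn is `CC[N:5]=[N+:1]=[N-:2].COC[C:9]#[CH:8]>>CC[n:5]1[n:1][n:2][c:9](COC)[cH:8]1`. The step drawn here, read from left to right, is a 1,3-dipolar cycloaddition of an azide to an alkyne. In the azide, N5 carries the ethyl group and is joined to N1, and N1 is joined to the terminal N2. As drawn, N1 bears the formal positive charge and N2 the formal negative charge. In the alkyne, C8 is the end carbon with its hydrogen, and C9 carries the methoxymethyl group. Reading the two sides of the drawing against each other, two bonds must form: N5-C8 and N2-C9. The product `CC[n:5]1[cH:8][c:9](COC)[n:2][n:1]1` is a ring of five atoms. Three of these atoms, N5, N1 and N2, come from the azide, and the other two, C8 and C9, come from the alkyne. The ethyl group stays on N5, and the methoxymethyl group stays on C9.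

Throughout what comes, unless something else is named, an energy here is an electronic energy at B3LYP-D3(BJ)/def2-SVP in the gas phase and a barrier is counted from the complex of the two partners. Likewise, bond orders are Wiberg bond orders in the IAO basis. The atoms to look at are N5 and C8 at one end of the azide, and N2 and C9 at the other, and in the calculation once 3% of the stretch of the path in which the bonds change lies behind, the electronic energy at B3LYP-D3(BJ)/def2-SVP in the gas phase has come to 11.5 kcal/mol above the complex of the two partners; N5-C8 measures 2.44 Å (bond order 0.09), N2-C9 measures 2.53 Å (0.07).

How high is the barrier? The calculation gives a barrier that comes to 16.9 kcal/mol in electronic energy above the complex of the two partners at B3LYP-D3(BJ)/def2-SVP in the gas phase. Beside it stands a barrier that comes to 21.2 kcal/mol in electronic energy above the complex of the two partners at ωB97M-V/def2-TZVP//B3LYP-D3(BJ)/def2-SVP in the gas phase. Where on the path does the transition state lie? Computed along the path, the transition state lies at 29% of the stretch of the path in which the bonds change. How far have the bond changes come there? Judged by how far the bond changes have come at the transition state, 21% on average (under 40% early, over 60% late), the transition state is early; the per cent of the stretch says where it lies on the way, which is another measure. Which of the two new bonds has come further at the transition state, N5-C8 or N2-C9? At the transition state, N5-C8 and N2-C9 are about equally far along.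

Do N5-C8 and N2-C9 change together or one after the other? Along the path N5-C8 and N2-C9 change together. In the calculation, N5-C8 is half changed at 54% of the stretch of the path in which the bonds change, and N2-C9 is half changed at 56% of that stretch. Also, the path has a single stage.

Now to N5 and C8 again, and to N2 and C9: once 75% of the stretch of the path in which the bonds change lies behind, the electronic energy at B3LYP-D3(BJ)/def2-SVP in the gas phase has come to 22.4 kcal/mol below the complex of the two partners; N5-C8 measures 1.66 Å (bond order 0.93), N2-C9 measures 1.68 Å (0.95). The path goes on beyond the point at 75% of that stretch: the energy there is still 50.1 kcal/mol above the minimum at the product end of the path. The step as a whole has a reaction energy of -72.5 kcal/mol in electronic energy between the minima at the two ends of the path at B3LYP-D3(BJ)/def2-SVP in the gas phase.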